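In `C[N+:5]([C-:2](c1ccc(F)cc1)[CH:4]=[CH2:7])=[CH2:6]>>C[N:5]1[C:2](c2ccc(F)cc2)=[CH:4][CH2:7][CH2:6]1`, a methyl group stands on N5 and a para-fluorophenyl group on C2, and these two groups are the only substituents other than hydrogen on the chain of reacting atoms. As drawn, from left to right, this step is a 1,5-electrocyclisation of a C-vinyl azomethine ylide. The reactant `[CH2:7]=[CH:4][C-:2](c1ccc(F)cc1)[N+:5](=[CH2:6])C` is an open chain of five heavy atoms, running C6, N5, C2, C4, C7. N5 bears the formal positive charge and has a double bond to C6, a methylene end. C2 bears the formal negative charge and is bonded to N5, to C4 and to a carbon of the fluorophenyl group, whose fluorine stands para to that carbon. C4 carries one hydrogen and has a double bond to C7, the other methylene end. C6 and C7 stand at the two ends of the chain, separated by N5, C2 and C4, and each carries two hydrogens. The bond C6-C7 forms and closes the chain. N5-C6 drops to a single bond. C4-C7 drops to a single bond. C2-C4 rises to a double bond. The list of changes holds no bond that breaks outright, and none of the changing bonds leads to the methyl group or the fluorophenyl group. The product `C[N:5]1[CH2:6][CH2:7][CH:4]=[C:2]1c1ccc(F)cc1` is a neutral five-membered ring containing nitrogen, with the methyl group on N5 and with a ring double bond that joins C4 to C2, which still bears the fluorophenyl group. Counted from the reactant at its lowest located minimum: electronic energies, gas phase, geometries from B3LYP-D3(BJ)/def2-SVP throughout. This step's barrier is 10.6 kcal/mol at B3LYP-D3(BJ)/def2-SVP and 11.0 kcal/mol at B3LYP-D3(BJ)/def2-TZVP: it moves by +0.4 kcal/mol. The 93 steps of its class computed alike show +0.5 kcal/mol in the median for that change, eight of ten between +0.3 kcal/mol and +1.0 kcal/mol: this step lies inside that span. Between B3LYP-D3(BJ)/def2-SVP and B3LYP-D3(BJ)/def2-TZVP the class's median move is small, +0.5 kcal/mol: on a next step of this class computed alike it is the allowance that counts: 0.5 kcal/mol around the barrier at B3LYP-D3(BJ)/def2-SVP with the median added, as in eight of ten or more of these steps. For this step too the sum came within the allowance: 11.1 kcal/mol, 0.1 kcal/mol from its barrier at B3LYP-D3(BJ)/def2-TZVP; taken as it is, the barrier at B3LYP-D3(BJ)/def2-SVP misses that at B3LYP-D3(BJ)/def2-TZVP by 0.4 kcal/mol; this step is one of the 93 steps counted.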